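`O=[C:6]=[CH:7]Br.CCC[CH:4]=[O:3]`

In this reaction C7-C4 forms and C6-O3 forms, while C7-C6 drops to a single bond and C4-O3 drops to a single bond. The whole change is drawn as `O=[C:6]=[CH:7]Br.CCC[CH:4]=[O:3]>>CCC[C@H:4]1[C@@H:7](Br)[C:6](=O)[O:3]1`. Two molecules enter it. The first is bromoketene, `O=[C:6]=[CH:7]Br`. In it C6 stands between C7 and a terminal oxygen, with a double bond to each of them, and C7 carries one bromine and one hydrogen. The second is butanal, `CCC[CH:4]=[O:3]`, an aldehyde. Its carbonyl carbon C4 carries one hydrogen and an unbranched propyl chain, and its carbonyl oxygen O3 has C4 as its one neighbour.

The product, `CCC[C@H:4]1[C@@H:7](Br)[C:6](=O)[O:3]1`, is a single molecule that contains a four-membered ring. Going round that ring, the atoms are O3, C4, C7 and C6. Every atom of the two starting molecules is present in it. C6 is now a ring carbon with three neighbours: C7, O3 and the terminal oxygen of the bromoketene, which stays on C6 through a double bond as a carbonyl oxygen outside the ring. O3 now has two neighbours, C4 and C6, and together with that carbonyl oxygen it makes up a cyclic ester group. C4 has four neighbours: O3, C7, its hydrogen and the propyl chain, which ends up as a ring substituent on this carbon. C7 also has four neighbours: C6, C4, its hydrogen and the bromine, which ends up on the ring carbon next to the carbonyl carbon C6. The propyl chain and the bromine thus stand on adjacent ring atoms, C4 and C7, and both of these carbons are drawn as stereocentres with a defined configuration.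

As drawn, this reaction is a [2+2] cycloaddition of a ketene with a carbonyl compound to a beta-lactone; a card of that class is counted over 36 such reactions that we have computed ourselves, each with a path that joins its two ends; all of them pair a monosubstituted ketene with an aliphatic aldehyde, and vary in the group on the ketene's end carbon and in the group that bears the formyl group. A barrier counts from the separated molecules; all energies are electronic, at ωB97M-V/def2-TZVP//B3LYP-D3(BJ)/def2-SVP in the gas phase. From 11.7 kcal/mol to 22.3 kcal/mol run the middle eight tenths of the card's barriers; the median of all is 17.1 kcal/mol. As an estimate for a member left out, the median of the others has a mean absolute error of 3.3 kcal/mol; for 44% of the members it lies within two kcal/mol. The card's estimate for this reaction, made without it, comes to 17.0 kcal/mol. The barrier from the calculation itself is 24.6 kcal/mol. Against the card's middle eight tenths this barrier lies over the span's upper end. The estimate came out 7.6 kcal/mol too low, a miss larger than the card's mean error of 3.3 kcal/mol. At the saddle point, for C7-C4 the card's middle eight tenths run from 2.17 Å to 2.48 Å, the card's estimate is 2.29 Å, the calculated length 2.53 Å; for C6-O3 the card's middle eight tenths run from 1.66 Å to 1.99 Å, the card's estimate is 1.88 Å, the calculated length 1.57 Å. By how far its bonds have changed, this is a central transition state.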